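Before anything else, look at which groups sit on the reacting atoms of `CCOC(=O)[N-:2]/[N+:3](C)=[N:8]/C.C[CH:6]=[CH2:9]>>CCOC(=O)[N:2]1[N:3](C)[N:8](C)[CH2:9][C@@H:6]1C`. On the left stands a chain of three nitrogens. N2, at one end, carries the ethoxycarbonyl group and a formal negative charge. N3, in the middle, carries a methyl group and a formal positive charge, and it is double-bonded to N8. N8, at the other end, carries a methyl group of its own. The other reactant is propene. C6 is the alkene carbon with the methyl group and one hydrogen on it, and C9 is the methylene end with two hydrogens.

So both ends of the nitrogen chain bear a group, while the alkene bears one on a single carbon. Now read across to the right-hand side of the drawing. N8 is bonded to C9 and N2 is bonded to C6, and N3 still stands between N2 and N8, so a ring closes. The product as drawn is a saturated five-membered ring, with three nitrogens in a row and two carbons side by side. The drawing also fixes the orientation: N2, with the ester group, is the neighbour of C6, with its methyl group, and N8, with its methyl group, is the neighbour of C9. In the product N2 and N3 carry no formal charge, and C6 is a stereocentre. All of this happens in a single step through a single saddle point, which has the exo shape.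

No structure was relaxed in a solvent: each number there rests on single points at the gas-phase geometries and is set against the gas phase; energies are electronic, at B3LYP-D3(BJ)/def2-SVP, the barrier counted from the complex of the two partners; 0.5 kcal/mol or less counts as about the same. The calculation gives this step a barrier of 12.1 kcal/mol in the gas phase. In acetonitrile the conductor-like model raises the barrier by 2.5 kcal/mol and SMD raises it by 2.2 kcal/mol. In toluene the conductor-like model raises the barrier by 1.4 kcal/mol and SMD raises it by 0.7 kcal/mol. In the conductor-like model the barrier comes out 1.1 kcal/mol higher in acetonitrile than in toluene. The ester group stays on N2 from one end of the step to the other. Charges are IAO charges. The labelled atoms are N2, N3 and N8 of the nitrogen chain and C6 and C9 of the alkene: N8-C9 forms, N2-C6 forms, N8-N3 drops to a single bond and C9-C6 drops to a single bond. Signs aside, the labelled atoms bear 0.29 e less charge at the transition state than at the reactant end of the path. Take 100 steps computed alike whose labelled atoms bear over 0.10 e less charge, signs aside, at the transition state: acetonitrile in the conductor-like model lowers the barrier in 30 of them, leaves it about the same in 35 and raises it in 35; this step is among the 35 with the higher barrier; in SMD acetonitrile raises this step's barrier.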